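The forecaster's first thought on seeing `[CH2:8]=[S+:4][O-:3].C/[CH:5]=[CH:7]\c1ccncc1>>C[C@H:5]1[CH2:8][S:4][O:3][C@H:7]1c1ccncc1` was that the two ends C8 and O3 would behave differently. The step drawn here, read from left to right, is a 1,3-dipolar cycloaddition of a sulfine (a thiocarbonyl oxide) to an alkene. Partner A is `[CH2:8]=[S+:4][O-:3]`, which bears O3, S4 and C8, and partner B is `C/[CH:5]=[CH:7]\c1ccncc1`, which bears C5 and C7. Reading the drawing atom by atom, S4 stands in the middle of partner A, with C8 on one side and O3 on the other. Partner B is a cis alkene, with a methyl group on C5 and a pyridine ring on C7. The drawn product is a ring of five atoms, made up of C5, C7, O3, S4 and C8, and it comes from two new bonds: C8-C5 forms and O3-C7 forms.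

The forecaster reasoned that C8 would be the more nucleophilic end of partner A. It thought the pyridine ring should pull electron density out of the alkene and should support negative charge developing on C7. Nucleophilic attack should then be directed at C5, the carbon with the methyl group. The forecaster concluded that C8 would pair with C5, and that O3 would close onto C7. It inferred that C8-C5 should be the shorter of the two forming bonds at the transition state, and that O3-C7 should be the longer one. The forecaster guessed a distance for each of them.

The forecaster reasoned that a simple alkene with no strong activating group should pay for that lack in the barrier, and that the loss of freedom in forming two bonds at once should cost energy as well. It guessed a figure for the barrier above the complex of the two partners. The forecaster judged the transition state to be central, since both forming bonds should sit near the midpoint of their change and the overall reaction should release free energy.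

Now to the calculation. The search ends at a saddle point with a single imaginary frequency of 392i cm-1, and the path runs in one stage.

Take the carbon-carbon bond. The optimised structure has C8-C5 at 2.12 Å at the transition state. The forecast of 2.15 Å for C8-C5 was 0.03 Å too long, which counts as a hit. Further on comes C8-C5 at 1.54 Å at the product end of the path.

Next, the carbon-oxygen bond. Here the saddle point shows O3-C7 at 2.42 Å at the transition state. The forecast of 2.35 Å for O3-C7 was 0.07 Å too short, which counts as a hit. The finished ring has O3-C7 at 1.42 Å at the product end of the path.

How far have the two bonds come at the saddle point? Bond orders are Wiberg bond orders in the IAO basis and charges are IAO charges, at B3LYP-D3(BJ)/def2-SVP. The forming bonds carry C8-C5 with a bond order of 0.43 at the transition state and O3-C7 with a bond order of 0.22. In terms of progress, C8-C5 stands at 43% of its change in bond order, and O3-C7 stands at 22% of its change in bond order. The two forming bonds have made 32% of their change in bond order on average. The blind forecast that the transition state would be central does not hold: the saddle point is early. Along the path O3-C7 lags behind C8-C5. C8-C5 makes up 80% of the stretching of the two forming bonds in the imaginary mode, and O3-C7 makes up 20% of the stretching of the two forming bonds in the imaginary mode. Elsewhere among the reacting atoms the calculation has C8-S4 with a bond order of 1.32 at the transition state, C5-C7 with a bond order of 1.46 and S4-O3 with a bond order of 1.19.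

How much charge passes between the partners? Partner B has given up 0.09 e of charge at the transition state, and partner A has taken up 0.09 e of charge at the transition state. Atom by atom, the path starts with C8 with a charge of -0.55 e at the reactant end of the path and moves on to C8 with a charge of -0.44 e at the transition state. The oxygen end of partner A goes from O3 with a charge of -0.78 e at the reactant end of the path to O3 with a charge of -0.72 e at the transition state.

That leaves the energy of the step. The level is ωB97M-V/def2-TZVP//B3LYP-D3(BJ)/def2-SVP in the gas phase and the energies are given in free energy (harmonic, 1 atm), unless something else is named; a barrier is counted from the complex of the two partners. What do the frontier orbitals offer? The calculation places the HOMO of partner A at -7.3 eV at B3LYP-D3(BJ)/def2-SVP and the LUMO of partner A at -2.3 eV at B3LYP-D3(BJ)/def2-SVP. Partner B has the HOMO of partner B at -6.7 eV at B3LYP-D3(BJ)/def2-SVP and the LUMO of partner B at -1.4 eV at B3LYP-D3(BJ)/def2-SVP. The gap from the HOMO of partner A to the LUMO of partner B at B3LYP-D3(BJ)/def2-SVP, 5.9 eV, is larger than the gap from the HOMO of partner B to the LUMO of partner A at B3LYP-D3(BJ)/def2-SVP, 4.4 eV.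

Getting both molecules into their transition-state shapes has a price. The electronic distortion energy of partner A at B3LYP-D3(BJ)/def2-SVP in the gas phase, 13.2 kcal/mol, is larger than that of partner B, 8.0 kcal/mol. Against that cost stands an electronic interaction energy of -12.8 kcal/mol between the two distorted partners at the transition state at B3LYP-D3(BJ)/def2-SVP in the gas phase. The 13.2 kcal/mol of electronic energy to distort partner A, the 8.0 kcal/mol of electronic energy to distort partner B and the electronic interaction energy of -12.8 kcal/mol between them add up to the barrier of 8.4 kcal/mol in electronic energy above the separated molecules at B3LYP-D3(BJ)/def2-SVP in the gas phase.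

Over the whole path, the step comes to a reaction energy of -23.2 kcal/mol in free energy (harmonic, 1 atm) between the minima at the two ends of the path at ωB97M-V/def2-TZVP//B3LYP-D3(BJ)/def2-SVP in the gas phase. Last comes the figure for the climb itself, a barrier in free energy (harmonic, 1 atm) above the complex of the two partners at ωB97M-V/def2-TZVP//B3LYP-D3(BJ)/def2-SVP in the gas phase that comes to 29.7 kcal/mol. The blind forecast of 24.0 kcal/mol for the barrier in free energy (harmonic, 1 atm) above the complex of the two partners at ωB97M-V/def2-TZVP//B3LYP-D3(BJ)/def2-SVP in the gas phase was 5.7 kcal/mol too low.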